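A: Take the bonds in `N(c1[c:7]c(OC[CH:8]=[CH2:1])c(cc1)S(c1ccncc1)(=O)=O)C([C@](C)(C(F)(F)F)O)=O>>O=S(c1ccncc1)(c1ccc(NC(=O)[C@@](C)(O)C(F)(F)F)[c:7]2[CH2:1][CH:8]COc21)=O`. C1-C7 forms, joining the radical carbon C7 of the benzene ring to the terminal methylene carbon C1 of the allyl group. C1-C8 becomes single.

B: Does anything break?

A: Nothing breaks in the drawn structures. In the product the radical centre is C8, and C8 is linked through a methylene group to the ether oxygen.

B: What stands beside C7?

A: C7 lies between two ring carbons: one bears the amide nitrogen, the other the ether oxygen. The sulfonyl group with its pyridine ring sits on the ring carbon next to the one bearing oxygen. The amide side chain carries a hydroxyl and a trifluoromethyl group.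

A: The step is an attack of an aryl radical on an allyl group that makes a six-membered ring.

B: What does the transition state look like? How far apart are the two carbons that have to meet, and how much has the double bond stretched?

A: The computed structure shows a C1-C7 distance of 2.34 Å in the transition structure and C1-C8 at 1.34 Å at the saddle point.

B: What are the values to compare those with?

A: For the double bond, the calculation yields a C1-C8 length of 1.32 Å at the start of the path. For the new ring, it has a C1-C7 length of 1.51 Å at the product end and C1-C8 at 1.49 Å in the path's last minimum.

B: And how high is the climb?

A: A word on the energies: barriers count from the minimum on the reactant side, as gas-phase free energy (Grimme's treatment of low modes, at 298 K and 1 atm). The energies and structures were obtained with a neural network potential named OrbMol v2. This step has a barrier of 8.5 kcal/mol. The path was followed from a single starting conformer.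

B: Where does the step finish?

A: The calculation assigns it a reaction energy of -34.0 kcal/mol, from the first minimum to the last. The potential mimics ωB97M-V in def2-TZVPD.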